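`CO[C:6]1=[CH:3]C[CH:8]=[CH:9]1.N#C[C:4]#[C:5]C#N`

The bonds to make are C3-C4 and C8-C5, and the bonds to take down in order are C3-C6, C9-C8 and C4-C5, all in this reaction: `CO[C:6]1=[CH:3]C[CH:8]=[CH:9]1.N#C[C:4]#[C:5]C#N>>CO[C:6]1=[CH:9][C@@H:8]2C[C@H:3]1[C:4](C#N)=[C:5]2C#N`. As drawn, from left to right, this step is a Diels-Alder reaction with an alkyne as the dienophile.

The diene is `CO[C:6]1=[CH:3]C[CH:8]=[CH:9]1`, a five-membered ring of carbon atoms. Its two double bonds are C3-C6 and C9-C8, and the single bond C6-C9 joins them. The fifth ring atom is a methylene carbon, bonded to C3 and to C8, and these two atoms are the ends of the diene. C3, C8 and C9 each carry one hydrogen. C6 carries the methoxy group, which puts the one substituent of the diene on an inner carbon.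

The dienophile is `N#C[C:4]#[C:5]C#N`, an unbranched chain with C4 and C5 joined by a triple bond at its centre. C4 and C5 each carry one cyano group and nothing else. The triple bonds inside the cyano groups stay as drawn.

C3-C4 forms, and C8-C5 forms: these are the two new bonds. C3-C6 drops to a single bond. C9-C8 drops to a single bond. C6-C9 rises to a double bond. C4-C5 drops to a double bond.

The product `CO[C:6]1=[CH:9][C@@H:8]2C[C@H:3]1[C:4](C#N)=[C:5]2C#N` is bicyclic. C3 and C8 are now its bridgehead carbons, each still with one hydrogen, and the methylene carbon bridges them. Two other links of two carbons join the same bridgeheads: the C4-C5 double bond with its two cyano groups, and the C6-C9 double bond with the methoxy group on C6.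

Counted from the separated molecules; in this class two molecules meet at the saddle point; all at B3LYP-D3(BJ)/def2-SVP in the gas phase, the geometries and harmonic frequencies too. The energy that vibrations keep at absolute zero, the zero-point energy, differs between starting point and saddle point: that difference is added. The barrier goes from 4.2 kcal/mol in electronic energy to 5.4 kcal/mol with zero-point energy: by +1.2 kcal/mol. Four in five of 78 counted reactions of the class show a correction from +0.6 kcal/mol to +1.2 kcal/mol, median +1.0 kcal/mol. A margin of 0.4 kcal/mol around the electronic barrier plus 1.0 kcal/mol took in at least four in five of these reactions: keep it for a further reaction. This reaction's own sum, 5.2 kcal/mol, misses the computed 5.4 kcal/mol by 0.2 kcal/mol: inside the margin.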